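`N#CC[N:7]=[N+:3]=[N-:9].CN(C)C(=O)[C:4]#[CH:8]`

Let us start from the bonds. N7-C4 forms and N9-C8 forms; those are the two new bonds of this reaction. We draw the partners side by side: the azide `N#CC[N:7]=[N+:3]=[N-:9]` and the alkyne `CN(C)C(=O)[C:4]#[CH:8]`.

In the azide, N7 is the nitrogen that carries the cyanomethyl group, N3 is the middle nitrogen with the formal positive charge, and N9 is the terminal nitrogen with the formal negative charge. In the alkyne, C4 is the carbon that bears the dimethylamide carbonyl, and C8 is the terminal carbon with its one hydrogen. The substituted nitrogen meets the substituted carbon, and the bare nitrogen end meets the bare carbon end. What comes out is `CN(C)C(=O)[c:4]1[n:7](CC#N)[n:3][n:9][cH:8]1`. Its ring has five members, three nitrogens and two carbons, with the amide group and the cyanomethyl group on neighbouring ring atoms.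

Inside the partners, the drawing changes as well. The triple bond C4-C8 is drawn as a ring bond of the product, and N3-N9 stays in the ring between the middle nitrogen and the nitrogen now attached to C8.

So we have our questions on the board. Where on the way does the transition state lie? How far have the two new bonds come there, one against the other? How high is the climb? And does the path run through in one go, or does it pause somewhere?

We need conventions for what we are about to write down. For the energies, the level is B3LYP-D3(BJ)/def2-SVP in the gas phase and the energies are given in electronic energy, unless something else is named; a barrier is counted from the complex of the two partners. For the bonding, the bond orders are of Wiberg's kind, in the IAO basis and the charges are IAO charges.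

Now we walk the path from the reactant end. We keep our eyes on the two gaps, between N7 and C4 and between N9 and C8, and on the energy beside them. On the reactant side of the summit, at 26% of the stretch of the path in which the bonds change the electronic energy at B3LYP-D3(BJ)/def2-SVP in the gas phase is 18.4 kcal/mol above the complex of the two partners, with N7-C4 at 2.24 Å (bond order 0.22), N9-C8 at 2.17 Å (0.29).

Where is the summit itself? In the calculation, the transition state lies at 30% of the stretch of the path in which the bonds change. By the measure of bond change, judged by how far the bond changes have come, the transition state is early. And for the two new bonds against each other, N9-C8 and N7-C4 are about equally far along at the transition state.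

That brings us to the height. The path's own summit corresponds to a barrier in electronic energy above the complex of the two partners at B3LYP-D3(BJ)/def2-SVP in the gas phase that comes to 18.6 kcal/mol. A single-point energy on the same geometries yields a barrier in electronic energy above the complex of the two partners at ωB97M-V/def2-TZVP//B3LYP-D3(BJ)/def2-SVP in the gas phase that comes to 22.3 kcal/mol.

Next we look beyond the summit, toward the ring. The things to watch are the same: the two distances, their bond orders, and where the energy stands against the complex. At the middle of the stretch, at 50% of the stretch of the path in which the bonds change the electronic energy at B3LYP-D3(BJ)/def2-SVP in the gas phase is 10.9 kcal/mol above the complex of the two partners, with N7-C4 at 2.00 Å (bond order 0.52), N9-C8 at 1.87 Å (0.66).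

When does each new bond reach its own midpoint? For the bond at the substituted ends, N7-C4 is half changed at 57% of the stretch of the path in which the bonds change. For the bond at the unsubstituted ends, N9-C8 is half changed at 52% of that stretch.

One question is still open on the board, the one about a pause on the way. As for the overall form, the path has a single stage.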